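Look at the ring of five reacting atoms at the saddle point of this reaction, `COC(=O)[N-:6]/[N+:3](C)=[N:1]/C.COC[C:8]#[CH:9]>>COC[C:8]1=[CH:9][N:1](C)[N:3](C)[N:6]1C(=O)OC`: N1, N3 and N6 come from one molecule, C8 and C9 from the other. As drawn, from left to right, this step is a 1,3-dipolar cycloaddition of an azimine to an alkyne.

What can you read off the drawing? In `C/[N:1]=[N+:3](\C)[N-:6]C(=O)OC` the chain of three nitrogens carries a methyl group on N1, a second methyl group on N3 and the ester group on N6. N3 bears the formal positive charge and N6 the formal negative one. The partner, `[CH:9]#[C:8]COC`, is a terminal alkyne: C9 carries the hydrogen, and C8 carries the methoxymethyl group. Which bonds must form? Two of them: N1-C9 forms at one end of the chain, and N6-C8 forms at the other. The ring of the product closes through these two bonds. N1-N3 drops to a single bond, and C8-C9 drops from a triple to a double bond.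

You have one set of geometries to work with. The saddle point and the minima on both sides were optimised at B3LYP-D3(BJ)/def2-SVP, and each other level is a single point on those geometries. So what are the open questions? How high is the barrier at the level of the geometry, and what does a change of level do to that number? What follows is electronic energy at B3LYP-D3(BJ)/def2-SVP in the gas phase wherever nothing else is named, with each barrier counted from the separated molecules.

Start with the changes of level, before you see any barrier. Take the first single point. In electronic energy in the gas phase, the change from B3LYP-D3(BJ)/def2-SVP to M06-2X/6-311+G(d,p)//B3LYP-D3(BJ)/def2-SVP raises the barrier, counted from the separated molecules, by 4.0 kcal/mol. And the second single point? In electronic energy in the gas phase, the change from B3LYP-D3(BJ)/def2-SVP to ωB97M-V/def2-TZVP//B3LYP-D3(BJ)/def2-SVP raises the barrier, counted from the separated molecules, by 6.0 kcal/mol.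

Now, what are the barriers themselves? On the geometries optimised at B3LYP-D3(BJ)/def2-SVP, the saddle point's and those of the minima on both sides, the barrier in electronic energy above the separated molecules in the gas phase comes to 3.3 kcal/mol at B3LYP-D3(BJ)/def2-SVP, 7.2 kcal/mol at M06-2X/6-311+G(d,p) and 9.3 kcal/mol at ωB97M-V/def2-TZVP.

What about the two ends of the step, the separated reactants and the product `COCC1=CN(C)N(C)N1C(=O)OC`? At the level of the geometry, the calculation puts the step at a reaction energy of -66.3 kcal/mol in electronic energy between the separate, relaxed molecules of the two sides at B3LYP-D3(BJ)/def2-SVP in the gas phase. The first single point comes out with a reaction energy of -64.8 kcal/mol in electronic energy between the separate, relaxed molecules of the two sides at M06-2X/6-311+G(d,p)//B3LYP-D3(BJ)/def2-SVP in the gas phase. For the second single point, you have a reaction energy of -64.2 kcal/mol in electronic energy between the separate, relaxed molecules of the two sides at ωB97M-V/def2-TZVP//B3LYP-D3(BJ)/def2-SVP in the gas phase.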